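`C=[CH:9][N:3](C)[C:4](O)=[O:2]`

C9-O2 to make and N3-C9 to break: those are the bonds to look for in `C=[CH:9][N:3](C)[C:4](O)=[O:2]>>C=[CH:9][O:2]/[C:4](O)=[N:3]/C`. In this step, as in every member of its class, a carbon-oxygen bond forms, a carbon-nitrogen bond breaks, a carbon-nitrogen single bond becomes a double bond and a carbon-oxygen double bond becomes a single bond; the members are steps that start from one molecule, all from two public data sets and recomputed here. For the class it counts which bonds change and which of them share an atom, nothing else in the molecule; no member has more than 10 non-hydrogen atoms. The starting molecule is a carbamic acid. N3 has three carbon neighbours: a methyl group, the carbonyl carbon C4, and C9, the inner carbon of a vinyl group. C9 bears one hydrogen and is double-bonded to a methylene end. C4 carries a hydroxyl group and the doubly bonded oxygen O2. In this drawing C9 and O2 have no bond between them, and the path that links them runs through N3 and C4, three bonds long. The vinyl group changes its anchor from N3 to O2: C9-O2 forms and N3-C9 breaks in the same step. N3-C4 rises to a double bond, and C4-O2 drops to a single bond. At the saddle point C9, N3, C4 and O2 form a ring of four atoms. The product is new in two places: O2 now bears the vinyl group and links it to C4, and N3 now bears the methyl group and a double bond to C4. Both barriers count from the minimum at the reactant end of the path, at B3LYP-D3(BJ)/def2-SVP in the gas phase, with geometries and harmonic frequencies of that level; in this class one molecule passes through the saddle point. A barrier with zero-point energy is the electronic barrier plus the change in the energy that vibrations retain at absolute zero. A correction of -2.8 kcal/mol leads from this step's barrier of 71.4 kcal/mol in electronic energy to 68.6 kcal/mol with zero-point energy. 111 of this class's steps give a median correction of -2.5 kcal/mol; their middle four fifths span -2.8 kcal/mol to -1.6 kcal/mol; the step told here lies at the lower end of that range. For a further step of the class: its electronic barrier less 2.5 kcal/mol, margin 0.9 kcal/mol: enough in at least four of five counted steps. On this step the rule predicts 68.9 kcal/mol, the calculation finds 68.6 kcal/mol, 0.3 kcal/mol away, inside the margin.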